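The bonds change in a ring of six atoms at the saddle point of `F[C:8]([CH:6]=[CH2:2])=[CH2:5].CC(C)C(=O)[CH:1]=[CH2:4]>>CC(C)C(=O)[C@H:1]1[CH2:2][CH:6]=[C:8](F)[CH2:5][CH2:4]1`: C1, C2, C6, C8, C5 and C4. The step drawn here, read from left to right, is a Diels-Alder reaction. In the drawn structures, C8 of `[CH2:2]=[CH:6][C:8](=[CH2:5])F` carries the fluorine, and C1 of `[CH2:4]=[CH:1]C(=O)C(C)C` carries the carbonyl group with its isopropyl substituent. Two bonds form, C2-C1 and C5-C4. C1-C4, C2-C6 and C8-C5 each drop to a single bond, and C6-C8 rises to a double bond. The product `CC(C)C(=O)[C@H:1]1[CH2:2][CH:6]=[C:8](F)[CH2:5][CH2:4]1` carries a six-membered ring with the fluorine still on C8. The saddle point is exo, with the ketone's carbonyl group s-cis to the reacting C1-C4 double bond. It and the minima on both sides were optimised at B3LYP-D3(BJ)/def2-SVP; every other level here is a single point on those geometries.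

How high is the barrier over the separated molecules, what energy lies between the two sides, and how far do these numbers differ from one level to the next? Here the level is B3LYP-D3(BJ)/def2-SVP in the gas phase, energies are told in electronic energy and a barrier is measured from the separated molecules, save where something else is named. The calculation gives this step a barrier that comes to 9.6 kcal/mol in electronic energy above the separated molecules at B3LYP-D3(BJ)/def2-SVP in the gas phase. Beside it stands a reaction energy that comes to -46.1 kcal/mol in electronic energy between the separate, relaxed molecules of the two sides at B3LYP-D3(BJ)/def2-SVP in the gas phase.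

What does M06-2X/6-311+G(d,p) give on these structures? The step now has a barrier that comes to 14.1 kcal/mol in electronic energy above the separated molecules at M06-2X/6-311+G(d,p)//B3LYP-D3(BJ)/def2-SVP in the gas phase. For the two sides there is a reaction energy that comes to -47.2 kcal/mol in electronic energy between the separate, relaxed molecules of the two sides at M06-2X/6-311+G(d,p)//B3LYP-D3(BJ)/def2-SVP in the gas phase. Set against B3LYP-D3(BJ)/def2-SVP, M06-2X/6-311+G(d,p)//B3LYP-D3(BJ)/def2-SVP raises the barrier, counted from the separated molecules, by 4.5 kcal/mol; both barriers are in electronic energy in the gas phase.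

Next come two levels that form a pair and differ in basis set alone. What does each of the pair give? The first of the pair yields a barrier that comes to 7.7 kcal/mol in electronic energy above the separated molecules at PBE0-D3(BJ)/def2-SVP//B3LYP-D3(BJ)/def2-SVP in the gas phase. Its figure for the two sides is a reaction energy that comes to -56.5 kcal/mol in electronic energy between the separate, relaxed molecules of the two sides at PBE0-D3(BJ)/def2-SVP//B3LYP-D3(BJ)/def2-SVP in the gas phase. Set against B3LYP-D3(BJ)/def2-SVP, PBE0-D3(BJ)/def2-SVP//B3LYP-D3(BJ)/def2-SVP lowers the barrier, counted from the separated molecules, by 1.9 kcal/mol; both barriers are in electronic energy in the gas phase. The second of the pair yields a barrier that comes to 9.6 kcal/mol in electronic energy above the separated molecules at PBE0-D3(BJ)/def2-TZVP//B3LYP-D3(BJ)/def2-SVP in the gas phase. Its figure for the two sides is a reaction energy that comes to -50.4 kcal/mol in electronic energy between the separate, relaxed molecules of the two sides at PBE0-D3(BJ)/def2-TZVP//B3LYP-D3(BJ)/def2-SVP in the gas phase. Set against B3LYP-D3(BJ)/def2-SVP, PBE0-D3(BJ)/def2-TZVP//B3LYP-D3(BJ)/def2-SVP moves the barrier, counted from the separated molecules, by 0.0 kcal/mol: the two values count as about the same; both barriers are in electronic energy in the gas phase.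

One level remains, and it brings a barrier that comes to 16.1 kcal/mol in electronic energy above the separated molecules at ωB97X-D/def2-TZVP//B3LYP-D3(BJ)/def2-SVP in the gas phase. For the two sides it brings a reaction energy that comes to -47.1 kcal/mol in electronic energy between the separate, relaxed molecules of the two sides at ωB97X-D/def2-TZVP//B3LYP-D3(BJ)/def2-SVP in the gas phase. Set against B3LYP-D3(BJ)/def2-SVP, ωB97X-D/def2-TZVP//B3LYP-D3(BJ)/def2-SVP raises the barrier, counted from the separated molecules, by 6.5 kcal/mol; both barriers are in electronic energy in the gas phase.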